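The same two starting structures, `c1ccc([C:4]#[N+:3][S-:9])cc1` and `CS[C:6]#[C:8]C`, can join in two ways, and the first thing to pin down is what differs between those ways. In the molecule with the phenyl group, C4 carries that group and is triple-bonded to N3, and S9 hangs from N3 with a formal negative charge beside the positive nitrogen. Its two ends are C4 and S9. In the other molecule, C6 carries the methylthio group, C8 carries the methyl group, and a triple bond joins them. Each end of the one molecule has to find a carbon of the other, and the drawings alone leave open which carbon goes where.

One way is the methylthio-bearing carbon at sulfur path, `c1ccc([C:4]#[N+:3][S-:9])cc1.CS[C:6]#[C:8]C>>CS[c:6]1[s:9][n:3][c:4](-c2ccccc2)[c:8]1C`: S9-C6 forms and C4-C8 forms. The other way is the methylthio-bearing carbon at carbon path, `c1ccc([C:4]#[N+:3][S-:9])cc1.CS[C:6]#[C:8]C>>CS[c:6]1[c:4](-c2ccccc2)[n:3][s:9][c:8]1C`: S9-C8 forms and C4-C6 forms. Either way a five-membered ring closes, with sulfur and nitrogen bonded to each other. The products are `CSc1snc(-c2ccccc2)c1C`, with the methylthio group on the ring carbon bonded to sulfur, and `CSc1c(-c2ccccc2)nsc1C`, with that group on the ring carbon bonded to the phenyl-bearing carbon.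

Any talk of bonds under way needs a measure, and here bond orders are Wiberg bond orders in the IAO basis and charges are IAO charges, at B3LYP-D3(BJ)/def2-SVP.

Does S9-C6 keep pace with C4-C8 on the methylthio-bearing carbon at sulfur path? The optimised structure shows a synchronicity of 0.98 at the transition state of the methylthio-bearing carbon at sulfur path, and S9-C6 and C4-C8 are about equally far along at the transition state of the methylthio-bearing carbon at sulfur path. And on the methylthio-bearing carbon at carbon path, does S9-C8 keep pace with C4-C6? Here the calculation has a synchronicity of 0.93 at the transition state of the methylthio-bearing carbon at carbon path, and S9-C8 and C4-C6 are about equally far along at the transition state of the methylthio-bearing carbon at carbon path. Where do these saddle points stand between the starting structures and the products? The transition state is early in both paths.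

A height means nothing until its terms are stated. Unless something else is named, an energy here is an electronic energy at ωB97M-V/def2-TZVP on geometries from B3LYP-D3(BJ)/def2-SVP in the gas phase and a barrier is counted from the separated molecules. How high, then, does each path reach from the common zero? From the methylthio-bearing carbon at sulfur path to the methylthio-bearing carbon at carbon path the barrier in electronic energy above the separated molecules at ωB97M-V/def2-TZVP//B3LYP-D3(BJ)/def2-SVP in the gas phase goes down by 1.9 kcal/mol, from 13.4 kcal/mol to 11.5 kcal/mol. Both numbers now stand, and the methylthio-bearing carbon at carbon path is favoured over the methylthio-bearing carbon at sulfur path, of the paths computed.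

What sets the two transition states apart? A careful reader begins with the shared ground: the two paths are about the same in the mean share of their change in bond order that the two forming bonds have made and the charge on C4, all at the transition state. That leaves the atoms that change partners between the paths. Sulfur is the one to check next. The charge on S9 at the transition state of the methylthio-bearing carbon at sulfur path, 0.06 e, is more positive than that at the transition state of the methylthio-bearing carbon at carbon path, 0.02 e. And what of the two carbons of the triple bond at each saddle point? One transition state carries -0.22 e on C6 at the transition state of the methylthio-bearing carbon at sulfur path beside -0.11 e on C8. The other carries -0.28 e on C6 at the transition state of the methylthio-bearing carbon at carbon path beside -0.04 e on C8.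

Two checks remain. What do the two products show? The reaction energy in electronic energy between the separate, relaxed molecules of the two sides at ωB97M-V/def2-TZVP//B3LYP-D3(BJ)/def2-SVP in the gas phase on the methylthio-bearing carbon at sulfur path, -83.3 kcal/mol, and that on the methylthio-bearing carbon at carbon path, -84.0 kcal/mol, are about the same. And the barriers on the level that supplied the geometries? The barrier in electronic energy above the separated molecules at B3LYP-D3(BJ)/def2-SVP in the gas phase on the methylthio-bearing carbon at carbon path, 8.0 kcal/mol, is lower than that on the methylthio-bearing carbon at sulfur path, 9.6 kcal/mol.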